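The reactant `[H]/N=[C:3]1\[C:9](=O)[CH:2]=[CH:6]C1C` is a five-membered carbon ring. C3 carries the imine group and sits between the methyl-bearing carbon and the ketone carbon C9. On the other side of C9 comes the ring double bond, from C2 to C6, and C6 is joined to the methyl-bearing carbon. With labels the reactant reads `[H]/N=[C:3]1/C(C)[CH:6]=[CH:2][C:9]1=O`.

Which bonds must change? In the product `[H]/N=[C:3]1/C(C)[CH:6]1[CH:2]=[C:9]=O` a three-membered ring holds C3, C6 and the methyl-bearing carbon, and C6 carries a ketene side chain made of C2, C9 and the oxygen. So C3-C6 forms and C9-C3 breaks. C2-C6 drops to a single bond, and C9-C2 rises to a double bond. The reacting atoms C3, C6, C2 and C9 form a ring of four atoms at the transition state.

How high would one put the barrier from the drawings alone? The forecaster reasoned that a five-membered ring with a conjugated enone is given up for a cyclopropane and a ketene. It thought that the imine group on C3 could support whatever radical or positive character develops there. The forecaster assumed that the ketone oxygen would assist the breaking by letting the bond electrons flow toward the developing ketene. Even so, a demanding climb was expected.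

Where would the saddle point lie, and what form would the path take? The forecaster argued that the product should lie above the reactant, so the transition state should look like the product and come late. It reasoned that the stretching of C9-C3 would fill the opening part of the climb, and that C3 would swing over to C6 only once the ring had opened. The forecaster concluded that the breaking would be the earlier event and that the path would run in two stages through its one saddle point.

Now the path itself, from the reactant end. Two conventions apply: what follows is electronic energy at B3LYP-D3(BJ)/def2-SVP in the gas phase wherever nothing else is named, with each barrier counted from the minimum at the reactant end of the path, and the charges are IAO charges and the bond orders are of Wiberg's kind, in the IAO basis.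

The thing to look at near the start of the stretch is the distance from C3 to each of its two partners: at 1% of the stretch of the path in which the bonds change the electronic energy at B3LYP-D3(BJ)/def2-SVP in the gas phase is 24.0 kcal/mol above the minimum at the reactant end of the path, with C3-C6 at 2.20 Å (bond order 0.02), C9-C3 at 1.66 Å (0.86).

How high is the top? The calculation gives a barrier of 84.5 kcal/mol in electronic energy above the minimum at the reactant end of the path at B3LYP-D3(BJ)/def2-SVP in the gas phase. Beside it stands a barrier of 87.0 kcal/mol in electronic energy above the minimum at the reactant end of the path at ωB97M-V/def2-TZVP//B3LYP-D3(BJ)/def2-SVP in the gas phase. On the height, the blind forecast of 47.0 kcal/mol for the barrier in electronic energy above the minimum at the reactant end of the path at B3LYP-D3(BJ)/def2-SVP in the gas phase came out 37.5 kcal/mol too low.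

Where on the stretch does that top lie? By the calculation, the transition state lies at 51% of the stretch of the path in which the bonds change. On its position, the blind forecast that the transition state would be late does not hold: judged by how far the bond changes have come, the transition state is central.

What of the timing of the two bonds? For the bond to the ketone carbon, C9-C3 is half changed at 40% of the stretch of the path in which the bonds change, and for the bond of the small ring, C3-C6 is half changed at 52% of that stretch. On the sequence, the blind forecast that C9-C3 would change before C3-C6 along the path has the numbers leaning its way: they put C9-C3 ahead, though not by enough on every measure for a firm call. On the form of the path, the forecast that the path would run in two stages does not hold: the path has a single stage.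

What remains is the product end, where the same two distances from C3 are worth reading again: at 95% of the stretch of the path in which the bonds change the electronic energy at B3LYP-D3(BJ)/def2-SVP in the gas phase is 58.1 kcal/mol above the minimum at the reactant end of the path, with C3-C6 at 1.60 Å (bond order 0.86), C9-C3 at 2.47 Å (0.03).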